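The case is best approached from the atoms that meet. For the 4-methylphenyl member the reaction is drawn as `N#C[C:9]#[N+:8][O-:6].Cc1ccc(S(=O)(=O)[C:3]#[N:1])cc1>>Cc1ccc(S(=O)(=O)[c:3]2[o:6][n:8][c:9](C#N)[n:1]2)cc1`. One partner, `N#C[C:9]#[N+:8][O-:6]`, is common to all four members. It is a chain of O6, N8 and C9, with a negative formal charge on O6, a positive formal charge on N8, a triple bond between N8 and C9, and a cyano group on C9. The other partner, `Cc1ccc(S(=O)(=O)[C:3]#[N:1])cc1`, has a triple bond between C3 and N1. N1 is the end of the chain, while C3 carries a sulfonyl group. Sulfur therefore stands directly next to one of the reacting atoms, and the cyano group stands directly next to another.

Two bonds form, C9-N1 and O6-C3. The reacting atoms make a ring of five atoms at the transition state, running through O6, N8, C9, N1 and C3. The product, `Cc1ccc(S(=O)(=O)[c:3]2[n:1][c:9](C#N)[n:8][o:6]2)cc1`, carries the cyano group on C9 and the sulfonyl group on C3.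

What varies across the series is the group on sulfur. As drawn, the surroundings of C3 and N1 are otherwise identical, and the partner that brings O6 is the same throughout. The structures fall into two groups. Three members have a benzene ring on sulfur, with one group at the ring position opposite sulfur: a methyl group in the 4-methylphenyl member, a methoxy group in the 4-methoxyphenyl member, `COc1ccc(S(=O)(=O)[C:3]#[N:1])cc1`, and a chlorine atom in the 4-chlorophenyl member, `[N:1]#[C:3]S(=O)(=O)c1ccc(Cl)cc1`. In these three, the place of variation lies across the ring from sulfur, and sulfur lies between that ring and C3. The fourth, `CCS(=O)(=O)C#N`, is the ethyl member, which has a saturated carbon chain on sulfur and no ring there at all.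

Three questions stay open. How high is the barrier in each member? Which other quantity changes from member to member along with it? And what does the transition state itself look like in each?

Energies are given in electronic energy at ωB97M-V/def2-TZVP//B3LYP-D3(BJ)/def2-SVP in the gas phase and a barrier is counted from the complex of the two partners, unless something else is named. Across the series, in rising order of the barrier in electronic energy above the complex of the two partners at ωB97M-V/def2-TZVP//B3LYP-D3(BJ)/def2-SVP in the gas phase: the 4-chlorophenyl member, 18.3 kcal/mol, and the 4-methoxyphenyl member, 18.4 kcal/mol, and the ethyl member, 18.5 kcal/mol, and the 4-methylphenyl member, 18.9 kcal/mol, about the same. The spread of these values is a range of 0.6 kcal/mol between the lowest and the highest value of the barrier in electronic energy above the complex of the two partners at ωB97M-V/def2-TZVP//B3LYP-D3(BJ)/def2-SVP in the gas phase in the series. The companion figure for the energies of the geometry method is a range of 1.4 kcal/mol between the lowest and the highest value of the barrier in electronic energy above the complex of the two partners at B3LYP-D3(BJ)/def2-SVP in the gas phase in the series.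

Now for a quantity to set beside those barriers, beginning with the energy of the whole step that closes the ring. For the four members, in rising order of the reaction energy in electronic energy between the minima at the two ends of the path at ωB97M-V/def2-TZVP//B3LYP-D3(BJ)/def2-SVP in the gas phase: the 4-chlorophenyl member, -54.8 kcal/mol, and the 4-methoxyphenyl member, -54.7 kcal/mol, and the 4-methylphenyl member, -54.3 kcal/mol, about the same; the ethyl member, -53.0 kcal/mol.

Next comes the transition state. The bond orders are of Wiberg's kind, in the IAO basis, at B3LYP-D3(BJ)/def2-SVP. As for its position on the path, the transition state is early in all four members. How far has each forming bond come? In one aryl structure, C9-N1 has made 26% of its change in bond order at the transition state of the 4-methylphenyl member, and O6-C3 has made 18% of its change in bond order. The structure without a ring on sulfur gives a second case: C9-N1 has made 27% of its change in bond order at the transition state of the ethyl member, and O6-C3 has made 18% of its change in bond order. Averages are available as well: the two forming bonds have made 22% of their change in bond order on average at the transition state of the 4-methylphenyl member, and the two forming bonds have made 22% of their change in bond order on average at the transition state of the ethyl member. For the remaining pair, the two forming bonds have made 22% of their change in bond order on average at the transition state of the 4-chlorophenyl member, and the two forming bonds have made 22% of their change in bond order on average at the transition state of the 4-methoxyphenyl member.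

How evenly do the two forming bonds change? Among the aryl members, the calculation finds a synchronicity of 0.82 at the transition state of the 4-methylphenyl member, a synchronicity of 0.82 at the transition state of the 4-chlorophenyl member and a synchronicity of 0.82 at the transition state of the 4-methoxyphenyl member. The remaining member of the series carries a synchronicity of 0.81 at the transition state of the ethyl member.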